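What does the exchange of the oxazol-2-yl group for a pentafluorophenyl group do to the opening of a four-membered ring ketone?

In `C[C@@H:4]1[C:8](=O)[CH:7]=[C:9]1c1ncco1>>C/[CH:4]=[C:9](/c1ncco1)[CH:7]=[C:8]=O` one bond breaks, C8-C4, and no new bond forms between atoms that were apart. C7-C9 drops to a single bond, C8-C7 rises to a double bond and C9-C4 rises to a double bond. C8 ends as the central carbon of a ketene, and C4 and C9 end as the two carbons of an alkene, with the methyl group on C4.

The pentafluorophenyl member, `C[C@@H:4]1[C:8](=O)[CH:7]=[C:9]1c1c(F)c(F)c(F)c(F)c1F`, undergoes the same changes on the same labels, and the one thing that differs between the members is the group on C9. That group sits on neither end of the breaking bond. C9 is bonded to C4, one end of it, and C9 itself stands in two of the bonds that change order, C9-C4 and C7-C9. The carbonyl group on C8, C7 and the methyl group on C4 are alike in both members. Does a change next to the breaking bond reach the barrier, and in which direction? Does it reach the saddle point, and does it reach the end of the step?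

Start with the height of the step. The level here is ωB97M-V/def2-TZVP//B3LYP-D3(BJ)/def2-SVP in the gas phase and the kind of energy electronic energy, save where another is named; a barrier is measured from the reactant at its lowest located minimum. For the exchange on C9, from the pentafluorophenyl member to the oxazol-2-yl member the barrier in electronic energy above the reactant at its lowest located minimum at ωB97M-V/def2-TZVP//B3LYP-D3(BJ)/def2-SVP in the gas phase goes down by 1.4 kcal/mol, from 33.7 kcal/mol to 32.3 kcal/mol.

Now the saddle points. By bond order is meant the Wiberg bond order in the IAO basis, by charge the IAO charge, at B3LYP-D3(BJ)/def2-SVP. The bond to ask about is C8-C4, the one bond that breaks, and with it the charges on its two ends. How long is it in each member, and what do C8 and C4 carry? The two members are about the same in the C8-C4 distance, the charge on C8 and the charge on C4, all at the transition state.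

There remains the place of each saddle point on the path between reactant and product. How far along does each member stand? The transition state of the pentafluorophenyl member is late, and the transition state of the oxazol-2-yl member is central.

The step ends at the open-chain ketene, `C/C=C(\C=C=O)c1ncco1` for the oxazol-2-yl member and `C/C=C(\C=C=O)c1c(F)c(F)c(F)c(F)c1F` for the pentafluorophenyl member. Where do these products lie relative to their reactants? The reaction energy in electronic energy between the reactant and the product, each at its lowest located minimum at ωB97M-V/def2-TZVP//B3LYP-D3(BJ)/def2-SVP in the gas phase for the pentafluorophenyl member, 1.3 kcal/mol, is higher than that for the oxazol-2-yl member, -1.4 kcal/mol.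

The barriers can also be read at the level that produced the geometries: the barrier in electronic energy above the reactant at its lowest located minimum at B3LYP-D3(BJ)/def2-SVP in the gas phase for the pentafluorophenyl member, 30.7 kcal/mol, is higher than that for the oxazol-2-yl member, 29.3 kcal/mol.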